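`C[C:2]([CH3:7])=[CH:1]/[C:8](C)=[N:9]/c1cccc(Cl)c1>>C[C:2](=[CH2:7])/[CH:1]=[C:8](/C)[NH:9]c1cccc(Cl)c1`

`CCC/[N:9]=[C:8](\C)[CH:1]=[C:2](C)[CH3:7]>>CCC[NH:9]/[C:8](C)=[CH:1]\[C:2](C)=[CH2:7]`

Read from left to right, both reactions drawn here are of one class: each is a [1,5] sigmatropic shift of hydrogen from a methyl group, cis to the imine carbon and facing the lone pair of nitrogen, to the nitrogen of a 1-azadiene, giving a dienamine.

The 3-chlorophenyl member and the propyl member run on the same five-atom chain, and the same atoms do the same work in each. In each starting molecule N9 carries a double bond to C8, C8 holds a methyl group and links to C1, C1 carries a double bond to C2, and C2 holds two methyl groups. One of those methyl groups is C7, and its hydrogen H7 is the one that travels. The new bond H7-N9 forms and H7-C7 breaks. In the same step C7-C2 rises to a double bond, C2-C1 drops to a single bond, C1-C8 rises to a double bond and C8-N9 drops to a single bond. The one group that is changed stands on N9, an atom that gains a bond: the 3-chlorophenyl member has a benzene ring there with chlorine at the meta position, and the propyl member has a straight three-carbon chain. That group is bonded directly to the reacting nitrogen, and none of its own bonds are drawn as changing. Each product is a dienamine: N9 holds the former H7 and the varied group, and C7 is a methylene end on C2, next to the methyl group that stayed as it was.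

The geometries come from B3LYP-D3(BJ)/def2-SVP for both levels; the zero of both barriers is the reactant at its lowest located minimum; the numbers compared are electronic energies in the gas phase; which barrier is the lower is said only for gaps over 1.0 kcal/mol.

At M06-2X/def2-TZVP one finds a barrier of 28.3 kcal/mol for the 3-chlorophenyl member and of 27.0 kcal/mol for the propyl member, a gap of 1.3 kcal/mol with the propyl member as the lower.

The barriers at ωB97M-V/def2-TZVP are 29.0 kcal/mol for the 3-chlorophenyl member and 27.6 kcal/mol for the propyl member; the gap is 1.4 kcal/mol, and the lower barrier is the propyl member's.

With the change of level the 3-chlorophenyl member's barrier moves by +0.7 kcal/mol and the propyl member's by +0.6 kcal/mol; with its sign, as the propyl member's barrier less the 3-chlorophenyl member's, the gap reads -1.3 kcal/mol and then -1.4 kcal/mol: a move of 0.1 kcal/mol.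

Over 188 counted pairs, made of 146 reactions of this class, the sizes of the moves have these medians: 0.5 kcal/mol for a barrier, 0.2 kcal/mol for a gap; for eight of ten gaps the move is 0.4 kcal/mol or less; of the 110 pairs whose gap is called at M06-2X/def2-TZVP, the order at ωB97M-V/def2-TZVP is the same in 104, the reverse in none and too close to call in 6; this pair is one of those counted.

With a further pair of the class in view, the estimate of the gap at ωB97M-V/def2-TZVP is the gap at M06-2X/def2-TZVP, to within 0.4 kcal/mol in eight cases of ten; against a gap's 0.2 kcal/mol, a barrier's own median move is 0.5 kcal/mol: twice as much or more; these numbers leave aside how near either level comes to the truth.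

Here the gap moves by 0.1 kcal/mol, which is within the allowance of 0.4 kcal/mol; and the order stands: the lower barrier is the propyl member's at M06-2X/def2-TZVP and at ωB97M-V/def2-TZVP.

How often such an estimate holds was counted on some computed cases of the class; for further cases it may hold less often.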